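`C/[C:4](=C/[N:6]=[O:3])[CH2:1]C`

C1-N6 has to be made and C1-C4 has to be broken in `C/[C:4](=C/[N:6]=[O:3])[CH2:1]C>>C/[C-:4]=C\[N+:6](=[O:3])[CH2:1]C`. The class of this step gathers steps that start from one molecule, drawn from two public data sets and recomputed alike, in each of which, as here, a carbon-nitrogen bond forms and a carbon-carbon bond breaks. Of a structure only the changing bonds, and which of them have an atom in common, decide on membership; 10 non-hydrogen atoms is the largest member's size.

What is the starting molecule? It is a neutral open-chain alkene, and no atom in it bears a formal charge. One alkene carbon, C4, carries a methyl group and an ethyl group, the ethyl group being attached through its methylene carbon C1. The other alkene carbon carries one hydrogen and the nitroso group, in which N6 is double-bonded to O3.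

Which group changes its place, and between which atoms? The ethyl group is the one that leaves C4, and its methylene carbon C1 is the atom that arrives at N6. Between C4 and N6 stands the one unlabelled alkene carbon, bonded to both of them.

What is new in the product? The new bond is C1-N6. N6 now bears the ethyl group beside O3 and the alkene carbon, and it carries a formal positive charge. C4 now bears only its methyl group and the alkene bond, and it carries a formal negative charge.

The geometries come from B3LYP-D3(BJ)/def2-SVP; the barriers, electronic energies in the gas phase, count from the minimum at the reactant end of the path. From M06-2X/def2-TZVP to ωB97M-V/def2-TZVP this step's barrier goes from 91.3 kcal/mol to 91.8 kcal/mol: by +0.5 kcal/mol. The 297 steps of its class computed alike show -0.6 kcal/mol in the median for that change, eight of ten between -1.4 kcal/mol and +2.3 kcal/mol: this step lies inside that span. The class's median move, -0.6 kcal/mol, is smaller than the allowance, so it is the allowance that counts; for a next step of this class computed alike, add the class's median to its barrier at M06-2X/def2-TZVP and allow 2.9 kcal/mol either way for the barrier at ωB97M-V/def2-TZVP: in the class itself that held for eight of ten or more of the steps. With nothing added this step's barrier at M06-2X/def2-TZVP lies 0.5 kcal/mol from the one at ωB97M-V/def2-TZVP; the class's median brings it to 90.7 kcal/mol, which is 1.1 kcal/mol off: within the allowance; for this one step adding the median widens the miss. This step belongs to the 297 steps counted.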